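`COC(=O)C[C@@:7]1(C)[CH2:6][C:2](=O)[O:8]1`

On C7 of the reactant sit a methyl group and a methylene arm that ends in a methyl ester, its ring neighbour C6 is a methylene carbon, and C2 is a carbonyl carbon: `COC(=O)C[C@@:7]1(C)[CH2:6][C:2](=O)[O:8]1>>COC(=O)C[C:7](C)=[CH2:6].O=[C:2]=[O:8]`.

The step drawn here, read from left to right, is a loss of carbon dioxide from a beta-lactone ([2+2] cycloreversion to an alkene).

The reactant, `COC(=O)C[C@@:7]1(C)[CH2:6][C:2](=O)[O:8]1`, is a cyclic ester with a four-membered ring. In that ring C7 is bonded to C6, C6 to C2, C2 to O8, and O8 back to C7. C7 bears four different substituents and is the stereocentre of the reactant. Two bonds break: C6-C2 is lost on one side of the ring and C7-O8 on the opposite side. The two remaining ring bonds are the ones that change in order: C6-C7 rises to a double bond, and O8-C2 rises to a double bond. One product, `[CH2:6]=[C:7](C)CC(=O)OC`, is a methyl ester with a terminal alkene, in which C6 is the methylene end and C7 is the alkene carbon that carries the methyl group and the ester arm. C7 is a stereocentre in neither product. The other product, `O=[C:2]=[O:8]`, is carbon dioxide, in which C2 is doubly bonded to O8 and to the oxygen of the former carbonyl group.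

The comparison is of electronic energies in the gas phase; the geometries come from B3LYP-D3(BJ)/def2-SVP and stay the same at both levels; a reaction energy is the difference between the separate, relaxed molecules of the two sides. This step's reaction energy reads -5.8 kcal/mol at M06-2X/def2-TZVP and -4.3 kcal/mol at ωB97M-V/def2-TZVP: a shift of +1.5 kcal/mol. Within the class, over 172 counted steps, the median shift is +1.9 kcal/mol, with eight of ten between +1.2 kcal/mol and +2.3 kcal/mol; this step is among those counted and lies inside that span. Given a further step of the class, its reaction energy at M06-2X/def2-TZVP plus 1.9 kcal/mol stands for the one at ωB97M-V/def2-TZVP, give or take 0.7 kcal/mol (how far that span reaches from its median); that margin is on the change of level alone. For this step the rule yields -5.8 kcal/mol plus 1.9 kcal/mol, that is -3.9 kcal/mol; the value computed at ωB97M-V/def2-TZVP is -4.3 kcal/mol, a gap of 0.4 kcal/mol, inside the margin.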